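Bonds to make and break in `COC(=O)O[C:2](/[CH:1]=[CH:4]\[CH:7]=[CH2:5])=[CH2:6]>>COC(=O)O[C:2]1=[CH:1][CH:4]=[CH:7][CH2:5][CH2:6]1`: C5-C6 is the one bond that forms, and no bond breaks outright. Everything else is a shift of double bonds along the chain, and it pays to walk that chain atom by atom. C6 is a terminal methylene, double-bonded to C2. C2 carries the oxygen of the methyl carbonate group and has a single bond to C1. C1 is double-bonded to C4, C4 has a single bond to C7, and C7 is double-bonded to the other terminal methylene, C5. That makes three double bonds on a row of six carbons, with a single bond between each neighbouring pair. The middle double bond, C4-C1, is drawn cis, with C2 and C7 on the same side of it. C5 and C6 are the two ends of the row, and those are the atoms that have to meet.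

Now the other side, `COC(=O)O[C:2]1=[CH:1][CH:4]=[CH:7][CH2:5][CH2:6]1`, a ring of six carbons. C2-C6 drops to a single bond, C4-C1 drops to a single bond, and C5-C7 drops to a single bond. C1-C2 rises to a double bond and C7-C4 rises to a double bond. Three double bonds go in; two double bonds and one new single bond come out. C5 and C6 end up as neighbouring methylene groups of the ring, and C2 keeps the methyl carbonate group, now on a ring double bond. No hydrogen moves, so reactant and product are isomers.

What barrier stands in front of this closure?

No structure was relaxed in a solvent: each number there rests on single points at the gas-phase geometries and is set against the gas phase; energies are electronic, at B3LYP-D3(BJ)/def2-SVP, the barrier counted from the minimum at the reactant end of the path; 0.5 kcal/mol or less counts as about the same. The calculation gives the closure of C5-C6 a barrier of 19.0 kcal/mol in the gas phase. For acetonitrile, the conductor-like model lowers the barrier by 1.3 kcal/mol; SMD lowers it by 2.0 kcal/mol. For toluene, the conductor-like model lowers the barrier by 0.7 kcal/mol; SMD lowers it by 1.3 kcal/mol. In the conductor-like model the barrier comes out 0.6 kcal/mol lower in acetonitrile than in toluene. By charge is meant the IAO charge. The labelled atoms as drawn are the six carbons of the row, C1, C2, C4, C5, C6 and C7, and the bonds that change at them are C5-C6, which forms, C7-C4 and C1-C2, which rise to double bonds, and C5-C7, C4-C1 and C2-C6, which drop to single bonds. The labelled atoms bear about as much charge, whatever its sign, at the transition state as at the reactant end of the path. In every 100 steps computed alike whose labelled atoms bear about as much charge, signs aside, at the transition state, acetonitrile in the conductor-like model lowers the barrier in 51, raises it in 16 and leaves it about the same in 33: this step belongs to the 51 with the lower barrier; in SMD acetonitrile lowers this step's barrier.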